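Which bonds change in the step `Brc1cc[c:5]([O:2]/[CH:1]=[N:7]/c2ccccc2)cc1>>Brc1cc[c:5]([N:7](c2ccccc2)[CH:1]=[O:2])cc1`, what sits at the reacting atoms on each side, and what do the two calculations on this step give for a further step of its class? The bond C5-N7 forms and the bond C5-O2 breaks. As drawn, from left to right, this step is a Chapman rearrangement. On the left stands a single neutral molecule, an aryl formimidate. Its carbon C1 carries one hydrogen and two heteroatoms, the oxygen O2 through a single bond and the nitrogen N7 through a double bond. O2 has a second partner, the ring carbon C5. That carbon belongs to a benzene ring with a bromine para to C5. N7 has its own second partner, an unsubstituted phenyl ring, and carries no hydrogen. On the right stands a single neutral molecule as well, an isomer of the first: a formamide whose nitrogen carries two aryl rings. On this side O2-C1 rises to a double bond and C1-N7 drops to a single bond. O2 is now a carbonyl oxygen with C1 as its only partner, and C1 still carries its one hydrogen. N7 now has three partners, each through a single bond: C1, the ring carbon C5 of the bromine-bearing ring, and a ring carbon of the unsubstituted phenyl ring. C5 has three partners on each side, two of them its neighbours in the ring.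

The two levels differ in how the energy is computed, not in the structures: the geometries are those of B3LYP-D3(BJ)/def2-SVP; all energies are electronic energies in the gas phase; each reaction energy is taken between the reactant and the product, each at its lowest located minimum. This step's reaction energy is -17.9 kcal/mol at B3LYP-D3(BJ)/def2-SVP and -17.7 kcal/mol at B3LYP-D3(BJ)/def2-TZVP; that is a shift of +0.2 kcal/mol. Within the class, over 151 counted steps, the shift has its median at +1.0 kcal/mol; +0.2 kcal/mol to +1.6 kcal/mol holds eight of ten; this step, one of those counted, lies at the lower end of that span. On a further step of the class, its reaction energy at B3LYP-D3(BJ)/def2-SVP plus 1.0 kcal/mol stands for the one at B3LYP-D3(BJ)/def2-TZVP, allowing 0.8 kcal/mol, that span's farthest reach from its median; that margin is on the change of level alone. Worked on this step, -17.9 kcal/mol plus 1.0 kcal/mol makes -16.9 kcal/mol; the calculation at B3LYP-D3(BJ)/def2-TZVP has -17.7 kcal/mol; the difference, 0.8 kcal/mol, is inside the margin.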